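The question: what is "the barrier" of this step, and how does its number move with the starting point of the count, the level of theory and the medium?

Five atoms make up the ring in which the bonds change, and the reaction as drawn shows them: `C[C:6](C)=[S+:7][O-:2].CC(=O)O[C:8]1=[CH:3]CCC1>>CC(=O)O[C@@:8]12CCC[C@@H:3]1[O:2][S:7][C:6]2(C)C`. C6, S7 and O2 belong to `C[C:6](C)=[S+:7][O-:2]`, where C6 carries two methyl groups; C8 and C3 are the double-bonded ring carbons of `CC(=O)O[C:8]1=[CH:3]CCC1`, and C8 carries the oxygen of the ester group. Two bonds form, C6-C8 and O2-C3, and these close the ring between the partners. C8-C3 drops to a single bond, and so does C6-S7. The step drawn here, read from left to right, is a 1,3-dipolar cycloaddition of a sulfine (a thiocarbonyl oxide) to an alkene. The group on the reacting carbon of the ring sits under the dipole's middle atom, and the ring that holds the reacting double bond points away from that atom.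

How high is the saddle point of this step? From which point is that height taken? What do other levels and media make of it?

What follows is electronic energy at ωB97M-V/def2-TZVP on geometries from B3LYP-D3(BJ)/def2-SVP in the gas phase wherever nothing else is named, with each barrier counted from the separated molecules. On this footing, the calculation gives a 24.1 kcal/mol barrier in electronic energy above the separated molecules at ωB97M-V/def2-TZVP//B3LYP-D3(BJ)/def2-SVP in the gas phase.

Two partners offer two zeros, the separated molecules and the complex that they form. Counted from that complex, the same saddle point carries a 29.3 kcal/mol barrier in electronic energy above the complex of the two partners at ωB97M-V/def2-TZVP//B3LYP-D3(BJ)/def2-SVP in the gas phase. The distance between the two zeros can also be read on the geometries' own level. Counted from the complex of the two partners the barrier in electronic energy at B3LYP-D3(BJ)/def2-SVP in the gas phase is 8.1 kcal/mol higher than counted from the separated molecules. Keep basis-set superposition in mind: with a double-zeta basis, partners that sit close use each other's basis functions, so the complex and the saddle point both come out a few kcal/mol too low relative to the separated molecules.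

Now the other levels, all on the same structures. The barrier in electronic energy above the separated molecules in the gas phase, always with the saddle point and the minima on both sides as optimised at B3LYP-D3(BJ)/def2-SVP, comes to 14.0 kcal/mol at B3LYP-D3(BJ)/def2-SVP, 22.8 kcal/mol at PBE0-D3(BJ)/def2-TZVP, 20.8 kcal/mol at ωB97X-D/6-311+G(d,p), 19.1 kcal/mol at ωB97X-D/def2-SVP and 24.1 kcal/mol at ωB97M-V/def2-TZVP. Taken one at a time, set against B3LYP-D3(BJ)/def2-SVP, PBE0-D3(BJ)/def2-TZVP//B3LYP-D3(BJ)/def2-SVP raises the barrier, counted from the separated molecules, by 8.8 kcal/mol, both in electronic energy in the gas phase. In the same way, set against B3LYP-D3(BJ)/def2-SVP, ωB97X-D/6-311+G(d,p)//B3LYP-D3(BJ)/def2-SVP raises the barrier, counted from the separated molecules, by 6.8 kcal/mol, both in electronic energy in the gas phase. Likewise, set against B3LYP-D3(BJ)/def2-SVP, ωB97X-D/def2-SVP//B3LYP-D3(BJ)/def2-SVP raises the barrier, counted from the separated molecules, by 5.1 kcal/mol, both in electronic energy in the gas phase.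

Last comes the continuum solvent, two models for each of two solvents. In the one solvent, going from the gas phase to a conductor-like polarizable continuum model of toluene at B3LYP-D3(BJ)/def2-SVP, in electronic energy, raises the barrier, counted from the separated molecules, by 1.2 kcal/mol, and going from the gas phase to the SMD (solvation model based on density) continuum model of toluene at B3LYP-D3(BJ)/def2-SVP, in electronic energy, raises the barrier, counted from the separated molecules, by 2.3 kcal/mol. In the other, going from the gas phase to a conductor-like polarizable continuum model of acetonitrile at B3LYP-D3(BJ)/def2-SVP, in electronic energy, raises the barrier, counted from the separated molecules, by 2.3 kcal/mol, and going from the gas phase to the SMD (solvation model based on density) continuum model of acetonitrile at B3LYP-D3(BJ)/def2-SVP, in electronic energy, raises the barrier, counted from the separated molecules, by 2.6 kcal/mol.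

Where does the step lead? The step has a -27.8 kcal/mol reaction energy in electronic energy between the minima at the two ends of the path at ωB97M-V/def2-TZVP//B3LYP-D3(BJ)/def2-SVP in the gas phase. The path shows a -30.6 kcal/mol reaction energy in electronic energy between the minima at the two ends of the path at B3LYP-D3(BJ)/def2-SVP in the gas phase.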